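`N#C[C:1]1=[C:5](c2c(F)c(F)c(F)c(F)c2F)[C@@H:8]2O[C@H:7]1[CH:9]=[CH:4]2>>N#C[C:1]#[C:5]c1c(F)c(F)c(F)c(F)c1F.o1[cH:8][cH:4][cH:9][cH:7]1`

`N#C[C:1]1=[C:5](c2ccc([N+](=O)[O-])cc2)[C@H:8]2O[C@@H:7]1[CH:9]=[CH:4]2>>N#C[C:1]#[C:5]c1ccc([N+](=O)[O-])cc1.o1[cH:8][cH:4][cH:9][cH:7]1`

Each of the two reactions drawn here, read from left to right, is a retro-Diels-Alder loss of an alkyne from a 7-oxanorbornadiene to a furan.

Both reactions share the same core and the same bond changes. Each starting material is a six-membered carbon ring with one oxygen atom bridging across it, joining the two bridgehead carbons C7 and C8. The ring holds two double bonds. C1-C5 is the substituted one, with a cyano group on C1 in both members, and C4-C9 carries one hydrogen on each carbon.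

Two bonds break: C8-C5 and C7-C1. This releases the two-carbon unit C1-C5 from the ring, and C1-C5 rises to a triple bond. In the remaining piece, C8-C4 and C9-C7 rise to double bonds, and C4-C9 drops to a single bond. The oxygen stays bonded to C7 and C8, so these two carbons, C4, C9 and the oxygen make up the furan, which is the same unsubstituted molecule from both reactions.

The one group that changes sits on C5, an atom of the breaking bond C8-C5. The pentafluorophenyl member has a benzene ring with five fluorine atoms attached directly to C5. The 4-nitrophenyl member has a benzene ring attached directly to C5, with a nitro group on the ring carbon opposite that attachment. The second product is an alkyne that keeps the cyano group on C1 and the member's own ring on C5.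

A barrier means, for both members, the height above the reactant at its lowest located minimum; both kinds of energy are asked on one set of geometries, optimised at B3LYP-D3(BJ)/def2-SVP, with the harmonic frequencies from there; at 1.0 kcal/mol or less a gap counts as too close to call; the level and the medium stay the same throughout: B3LYP-D3(BJ)/def2-SVP, in the gas phase; for the free energies every molecule counts as an ideal gas at 1 atm and 298.15 K.

The pentafluorophenyl member comes to a barrier of 31.3 kcal/mol in electronic energy, the 4-nitrophenyl member to one of 33.4 kcal/mol: the two lie 2.1 kcal/mol apart, and the pentafluorophenyl member has the lower barrier.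

In free energy one finds a barrier of 28.1 kcal/mol for the pentafluorophenyl member and of 29.7 kcal/mol for the 4-nitrophenyl member: the pentafluorophenyl member has the lower one, by 1.6 kcal/mol.

With the change of the kind of energy the pentafluorophenyl member's barrier moves by -3.2 kcal/mol and the 4-nitrophenyl member's by -3.7 kcal/mol; with its sign, as the 4-nitrophenyl member's barrier less the pentafluorophenyl member's, the gap reads +2.1 kcal/mol and then +1.6 kcal/mol: a move of 0.5 kcal/mol.

For the 202 pairs counted in this class, which 157 reactions make up, 3.7 kcal/mol is the median size of a barrier's move and 0.2 kcal/mol that of a gap's; eight of ten gaps move by 0.5 kcal/mol or less; where the gap is called in electronic energy, in 95 pairs, the order holds in free energy in 82, turns in none and is too close to call in 13; this pair is one of those counted.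

For a further pair of this class, the gap in electronic energy carries over to free energy as it is, within 0.5 kcal/mol in eight cases of ten; a barrier by itself moves by 3.7 kcal/mol in the median, at least twice as far as a gap (0.2 kcal/mol); these numbers are on the change of the kind of energy alone, not on how true the harmonic treatment is.

Worked on this pair: a move of 0.5 kcal/mol, within the 0.5 kcal/mol that eight of ten keep; and the order stands: the lower barrier is the pentafluorophenyl member's in electronic energy and in free energy.

How often such an estimate holds was counted on some computed cases of the class; for further cases it may hold less often.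

Outside that comparison, on the same geometries, the more reliable ωB97M-V/def2-TZVP gives electronic barriers of 38.8 kcal/mol for the pentafluorophenyl member and 40.0 kcal/mol for the 4-nitrophenyl member.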